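`CC(=O)[CH:9]=[N+:5]=[N-:6].CC[CH:8]=[S:2]`

Five atoms form the ring in which the bonds change: C9, N5 and N6 of the diazo group, with C8 and S2 of the thiocarbonyl group. As drawn, the reaction is `CC(=O)[CH:9]=[N+:5]=[N-:6].CC[CH:8]=[S:2]>>CC[C@@H:8]1[N:6]=[N:5][C@H:9](C(C)=O)[S:2]1`. As drawn, from left to right, this step is a 1,3-dipolar cycloaddition of a diazo compound to a thiocarbonyl group.

Take the two partners one at a time. In `CC(=O)[CH:9]=[N+:5]=[N-:6]` C9 bears one hydrogen and an acetyl group, and it is joined by a double bond to N5, which carries a positive formal charge; N6, at the end of the chain, carries a negative one. In `CC[CH:8]=[S:2]` C8 bears one hydrogen and an ethyl group and is joined by a double bond to S2. The product `CC[C@@H:8]1[N:6]=[N:5][C@H:9](C(C)=O)[S:2]1` holds the five atoms in one ring. Two bonds form, C9-S2 and N6-C8. C9-S2 joins the carbon end of the diazo group to sulfur, and N6-C8 joins its nitrogen end to the carbon of the thiocarbonyl group. C9-N5 drops to a single bond, and S2-C8 drops to a single bond. N5 and N6 carry no formal charge in the product as drawn.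

Two conventions come in here, ahead of the first numbers. Energies are given in electronic energy at B3LYP-D3(BJ)/def2-SVP in the gas phase, unless something else is named, and a barrier is counted from the complex of the two partners. By bond order is meant the Wiberg bond order in the IAO basis, by charge the IAO charge. The atoms to watch are the pairs that must bond, C9 with S2 and N6 with C8. In the calculation, at 4% of the stretch of the path in which the bonds change the electronic energy at B3LYP-D3(BJ)/def2-SVP in the gas phase is 5.3 kcal/mol above the complex of the two partners, with C9-S2 at 2.83 Å (bond order 0.06), N6-C8 at 2.65 Å (0.07).

Where does the transition state lie? The transition state comes at 48% of the stretch of the path in which the bonds change.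

How high does it stand? The calculation gives a barrier in electronic energy above the complex of the two partners at B3LYP-D3(BJ)/def2-SVP in the gas phase that comes to 13.0 kcal/mol. Beside it stands a barrier in electronic energy above the complex of the two partners at ωB97M-V/def2-TZVP//B3LYP-D3(BJ)/def2-SVP in the gas phase that comes to 14.3 kcal/mol.

How far have the two forming bonds come at that point? The two forming bonds have made 36% of their change in bond order at the transition state, on average: by that measure (under 40% early, over 60% late) it is early; where it lies on the way, in per cent of the stretch, is another measure.

Which of the two, C9-S2 or N6-C8, has come further there? At the transition state, N6-C8 and C9-S2 are about equally far along.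

And along the whole stretch, do C9-S2 and N6-C8 change together or one after the other? Along the path N6-C8 and C9-S2 change together. C9-S2 reaches half of its change at 58% of the stretch of the path in which the bonds change, and N6-C8 reaches half of its change at 57% of that stretch. The path runs in one stage.

The bonds to look at now are again C9-S2 and N6-C8. On the computed path, at 96% of the stretch of the path in which the bonds change the electronic energy at B3LYP-D3(BJ)/def2-SVP in the gas phase is 10.7 kcal/mol below the complex of the two partners, with C9-S2 at 1.98 Å (bond order 0.87), N6-C8 at 1.56 Å (0.93). At 96% of that stretch the path is not yet at its end: the energy there lies 4.1 kcal/mol above the minimum at the product end of the path. The step comes out with a reaction energy of -14.8 kcal/mol in electronic energy between the minima at the two ends of the path at B3LYP-D3(BJ)/def2-SVP in the gas phase. B3LYP-D3(BJ)/def2-SVP puts this step's reaction energy too high: on the same geometries ωB97M-V/def2-TZVP gives -22.4 kcal/mol.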